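At the reactant end of the path, with every bond still as drawn, the step is written `CC(C)(C)[C@@H:4]1[CH2:5][C@H:3]2[CH:11]=[CH:8][C@@H:7]1[CH:10]=[CH:2]2>>CC(C)(C)[CH:4]=[CH2:5].[cH:3]1[cH:11][cH:8][cH:7][cH:10][cH:2]1`. As drawn, from left to right, this step is a retro-Diels-Alder loss of an alkene from a bicyclooctadiene to an arene.

The reactant is a bicyclic diene with eight ring carbons and one substituent. C3 and C7 are its bridgeheads, and three bridges of two carbons each run between them. In one bridge C11 and C8 are joined by a double bond, and in another C2 and C10 are joined by a double bond. The third bridge, made of C5 and C4, is saturated. Any two bridges close a ring with the bridgeheads, so the skeleton holds three six-membered rings.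

Two bonds break in this step, C3-C5 and C7-C4, and each joins a bridgehead to the saturated bridge. No pair of atoms that is unbonded in the reactant becomes bonded in the products. Cutting these two bonds releases C4 and C5 as an alkene, and C4-C5 rises to a double bond. The six carbons left behind make up benzene, and going round its ring they run C3, C11, C8, C7, C10, C2.

In that ring C3-C11, C3-C2, C8-C7 and C7-C10, all drawn single in the reactant, gain double-bond character. C11-C8 and C10-C2, drawn double in the reactant, lose part of theirs, and in the product all six ring bonds are drawn alike.

The substitution at the reacting atoms differs between the two breaking bonds. C4 carries the tert-butyl group and one hydrogen, while C5 is a methylene carbon with two hydrogens. C7-C4 therefore ends at the carbon that bears the group, and C3-C5 ends at the methylene carbon. The bridgeheads C3 and C7 each carry one hydrogen and no substituent, and C11, C8, C10 and C2 each carry one hydrogen as well. The tert-butyl group stands next to bridgehead C7 and stays on C4 in the alkene, which has C5 as its methylene end. C3, C4 and C7 are drawn as stereocentres in the reactant, and none of them remains one in the products.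

At B3LYP-D3(BJ)/def2-SVP in the gas phase: electronic energies, counted from the minimum at the reactant end of the path; a bond's progress is the share made of its change in Wiberg bond order between the path's two ends. 28.9 kcal/mol up to the saddle point, -12.7 kcal/mol from end to end of the path. The saddle point has C3-C5 at 2.05 Å (bond order 0.51) and C7-C4 at 2.17 Å (bond order 0.46). On the mean the two breaking bonds have come 49% of their way at the saddle point; the 43 steps of its class computed alike show a median of 50%, eight of ten between 49% and 50%: this step lies at the lower edge of that span, within a point of its end. Up to a reaction energy of -10.3 kcal/mol, their median, these steps make up the more downhill half, with saddle points at a median of 49%; the other half at 50%: within a point of each other: in this class the two halves do not part; this step is of the more downhill half. Three classes computed alike, in the order of their median reaction energies, each with that median and with the median of how far the bonds have come at its saddle points: 120 steps of the kind a 1,3-dipolar cycloaddition of an azomethine imine to an alkene: -37.5 kcal/mol, 31%; this step's own class, 43 steps: -10.3 kcal/mol, 50%; 632 steps of the kind an electrocyclic ring opening of a cyclobutenone to a vinylketene: -1.5 kcal/mol, 59%. A next step of this step's class has one point to allow for around the class's median: eight of ten or more of its steps keep within that. On the same geometries the more reliable ωB97M-V/def2-TZVP gives this step a barrier of 36.2 kcal/mol and a reaction energy of -7.4 kcal/mol. At ωB97M-V/def2-TZVP the median reaction energy for this step's class would be about -5 kcal/mol in place of -10.3 kcal/mol.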